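What would a forecaster think first on seeing nothing but the structures? Here they are: `C=CC[N:8]=[N+:4]=[N-:1].C[C:2]#[C:7]c1ccco1>>C=CC[n:8]1[n:4][n:1][c:2](C)[c:7]1-c1ccco1`. As drawn, from left to right, this step is a 1,3-dipolar cycloaddition of an azide to an alkyne. Partner A is `C=CC[N:8]=[N+:4]=[N-:1]`, which bears N1, N4 and N8, and partner B is `C[C:2]#[C:7]c1ccco1`, which bears C2 and C7. You can read the rest off the drawing. N1 is the end nitrogen of the azide chain, and N8 is the nitrogen that carries the allyl group. C2 carries the methyl group and C7 the furan ring. Two bonds form, N8-C7 and N1-C2. The product carries a ring of five atoms: N8, N4, N1, C2 and C7.

To the forecaster, the orbitals of an azide and an unactivated alkyne would be poorly matched, and it reasoned that this mismatch should set the height of the barrier. The forecaster argued that the furan ring would act as a donor on the triple bond. It expected that ring to ease the barrier a little.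

Where should the two new bonds stand at the saddle point? The forecaster mistook N1 for the more nucleophilic end of the dipole, which in an azide is the substituted nitrogen, here N8, and it reasoned that N1 would be the more accessible end. It argued that bonding at C2 should leave an electron deficiency at C7, where the furan ring could delocalise it. It expected N8 and C7 to be the harder pair to join, since each carries a large group. It concluded that N1-C2 should be the shorter bond at the transition state and N8-C7 the longer one.

And the look of the transition state? The forecaster pictured an alkyne already bending and an azide already kinking while both new bonds stayed open. It concluded that the transition state would sit midway along the path.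

You now have the forecast, so turn to the calculation, and start with the geometry. The optimised saddle point has N8-C7 at 2.24 Å at the transition state. The forecast of 2.30 Å for N8-C7 is 0.06 Å longer than the calculated value and counts as a hit. Next to it the calculation places N1-C2 at 2.13 Å. The forecast of 2.15 Å for N1-C2 is 0.02 Å longer than the calculated value and counts as a hit. Side by side, N8-C7 at the transition state, 2.24 Å, is longer than N1-C2, 2.13 Å. The finished ring carries N8-C7 at 1.37 Å at the product end of the path and N1-C2 at 1.36 Å.

How far have the bonds travelled from the starting structures? Bond orders are Wiberg bond orders in the IAO basis and charges are IAO charges, at B3LYP-D3(BJ)/def2-SVP. The saddle point has N8-C7 with a bond order of 0.25 at the transition state and N1-C2 with a bond order of 0.31. Bonds of the old framework come with N8-N4 with a bond order of 1.48, N4-N1 with a bond order of 2.09 and C7-C2 with a bond order of 2.37. Put as progress, N8-C7 stands at 20% of its change in bond order, and N1-C2 stands at 23% of its change in bond order. The two forming bonds have made 22% of their change in bond order on average. The calculation assigns a synchronicity of 0.94 at the transition state. Along the path the bonds change in one stage. The blind forecast that the transition state would be central does not hold: the transition state is early.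

Now the energies, and you need their ground rules first. The level is PBE0-D3(BJ)/def2-TZVP//B3LYP-D3(BJ)/def2-SVP in the gas phase, the energies are given in electronic energy and a barrier is counted from the complex of the two partners, unless something else is named. Which pair of frontier orbitals stands closer? The gap from the HOMO of partner B to the LUMO of partner A at B3LYP-D3(BJ)/def2-SVP, 5.1 eV, is smaller than the gap from the HOMO of partner A to the LUMO of partner B at B3LYP-D3(BJ)/def2-SVP, 6.5 eV. What does it cost to bring each partner into its saddle-point shape? The electronic distortion energy of partner A at B3LYP-D3(BJ)/def2-SVP in the gas phase, 18.2 kcal/mol, is larger than that of partner B, 11.0 kcal/mol. Against that distortion stands an electronic interaction energy of -15.9 kcal/mol between the two distorted partners at the transition state at B3LYP-D3(BJ)/def2-SVP in the gas phase. Across the whole step, the calculation arrives at a -73.0 kcal/mol reaction energy at PBE0-D3(BJ)/def2-TZVP//B3LYP-D3(BJ)/def2-SVP in the gas phase, in electronic energy, between the minima at the two ends of the path. And how high is the barrier itself? On the geometries optimised at B3LYP-D3(BJ)/def2-SVP, the saddle point's and those of the minima on both sides, the barrier in electronic energy above the complex of the two partners in the gas phase comes to 19.5 kcal/mol at B3LYP-D3(BJ)/def2-SVP, 20.1 kcal/mol at B3LYP/6-31G(d), 24.0 kcal/mol at M06-2X/6-311+G(d,p), 24.0 kcal/mol at ωB97X-D/6-311+G(d,p) and 21.0 kcal/mol at PBE0-D3(BJ)/def2-TZVP. The blind forecast of 26.5 kcal/mol for the barrier in electronic energy above the complex of the two partners at PBE0-D3(BJ)/def2-TZVP//B3LYP-D3(BJ)/def2-SVP in the gas phase lies 5.5 kcal/mol over the calculated value.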